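The bonds change in a ring of six reacting atoms at the saddle point of `Cl[C:1]1=[CH:3]C[CH:5]=[CH:7]1.Fc1cc(F)cc([CH:2]=[O:9])c1>>Fc1cc(F)cc([C@@H:2]2[C@@H:3]3C[C@@H:5]([CH:7]=[C:1]3Cl)[O:9]2)c1`. I walk round that ring: C3, C1, C7, C5, O9, C2. C3, C1, C7 and C5 belong to the five-membered carbon ring. Chlorine sits on C1. A methylene carbon links C3 and C5. C2 and O9 are the aldehyde group, and C2 carries a phenyl ring with two fluorines.

Now I read the drawn change. Two bonds form. C3-C2 is a new bond. C5-O9 is the other new bond. C3-C1 drops to a single bond. C7-C5 drops to a single bond. C1-C7 rises to a double bond. C2-O9 drops to a single bond. In the product, C3 and C5 are bridgeheads. Three links join them: the methylene carbon, the pair C1 and C7, and the pair C2 and O9.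

The step drawn here, read from left to right, is a hetero-Diels-Alder reaction of a diene with a heterodienophile.

The saddle point is exo. It and the minima on both sides were optimised at B3LYP-D3(BJ)/def2-SVP. Two other levels are single points on those same geometries. So my questions are plain. What does each of those levels do to the barrier? How high is the barrier at each one? What becomes of the reaction energy?

I fix the convention now: here the level is B3LYP-D3(BJ)/def2-SVP in the gas phase, energies are told in electronic energy and a barrier is measured from the separated molecules, save where something else is named. I take M06-2X/6-31G(d) next, and then M06-2X/def2-TZVP.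

For the step I have drawn, I start with the smaller shift in the order of names. With B3LYP-D3(BJ)/def2-SVP as the reference, M06-2X/6-31G(d)//B3LYP-D3(BJ)/def2-SVP moves the barrier, counted from the separated molecules, by no more than 1.0 kcal/mol, in electronic energy in the gas phase: the two values count as about the same. Now I turn to the remaining single point. With B3LYP-D3(BJ)/def2-SVP as the reference, M06-2X/def2-TZVP//B3LYP-D3(BJ)/def2-SVP gives a barrier, counted from the separated molecules, that is 4.1 kcal/mol higher, in electronic energy in the gas phase.

I have the shifts, so I write down the barriers in the same order. The barrier in electronic energy above the separated molecules in the gas phase, always with the saddle point and the minima on both sides as optimised at B3LYP-D3(BJ)/def2-SVP, comes to 15.4 kcal/mol at B3LYP-D3(BJ)/def2-SVP, 16.4 kcal/mol at M06-2X/6-31G(d) and 19.5 kcal/mol at M06-2X/def2-TZVP.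

Now I set the product against the two starting molecules. The bicyclic product comes with a reaction energy of -8.2 kcal/mol at B3LYP-D3(BJ)/def2-SVP in the gas phase, in electronic energy, between the separate, relaxed molecules of the two sides. Next comes a reaction energy of -15.3 kcal/mol at M06-2X/6-31G(d)//B3LYP-D3(BJ)/def2-SVP in the gas phase, in electronic energy, between the separate, relaxed molecules of the two sides. Last I note a reaction energy of -10.2 kcal/mol at M06-2X/def2-TZVP//B3LYP-D3(BJ)/def2-SVP in the gas phase, in electronic energy, between the separate, relaxed molecules of the two sides.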